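What is the barrier of the step below, and how does its number depend on where the count starts, on the level of theory and on the medium?

In the sulfine `C1CC(/[CH:6]=[S+:7]/[O-:4])C1`, a cyclobutyl group sits on C6 and O4 sits on S7. In the alkyne `C[C:2]#[C:8]Br`, a methyl group sits on C2 and a bromine sits on C8. Drawn whole, the step is `C1CC(/[CH:6]=[S+:7]/[O-:4])C1.C[C:2]#[C:8]Br>>C[C:2]1=[C:8](Br)[O:4][S:7][C@@H:6]1C1CCC1`. C6-C2 forms, O4-C8 forms, and C6-S7 drops to a single bond. The ring of the product holds five atoms: C2, C8, O4, S7 and C6. In that ring C2 and C8 are joined by a double bond, and C6 still bears the cyclobutyl group.

As drawn, from left to right, this step is a 1,3-dipolar cycloaddition of a sulfine (a thiocarbonyl oxide) to an alkyne.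

From the structures one would expect the carbon-sulfur pi bond of the sulfine to be weak and easily given up. The forecaster reasoned that the alkyne should be a poorer partner than a comparable alkene, since a linear triple bond would have to bend both its substituents out of the way. It judged that the methyl group and the bromine would offer little conjugative activation. The forecaster inferred a figure for the barrier from these points. For the overall energy, the forecaster reasoned that two new sigma bonds would replace two pi bonds, and that one of those pi bonds would be the weak carbon-sulfur one. It expected the weak oxygen-sulfur single bond of the new ring to take back part of that gain, but the step should still be clearly downhill.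

Now to the numbers: energies are given in electronic energy at ωB97M-V/def2-TZVP//B3LYP-D3(BJ)/def2-SVP in the gas phase, unless something else is named, and a barrier is counted from the separated molecules. For the step as a whole, the calculation gives a 24.4 kcal/mol barrier in electronic energy above the separated molecules at ωB97M-V/def2-TZVP//B3LYP-D3(BJ)/def2-SVP in the gas phase. The blind forecast of 16.0 kcal/mol for the barrier in electronic energy above the separated molecules at ωB97M-V/def2-TZVP//B3LYP-D3(BJ)/def2-SVP in the gas phase came out 8.4 kcal/mol too low.

The count can also start elsewhere, and the same saddle point then carries a 26.2 kcal/mol barrier in electronic energy above the complex of the two partners at ωB97M-V/def2-TZVP//B3LYP-D3(BJ)/def2-SVP in the gas phase.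

Turning to the level of theory, keeping the structures of the saddle point and of the minima on both sides as B3LYP-D3(BJ)/def2-SVP gave them, the barrier in electronic energy above the separated molecules in the gas phase is 14.3 kcal/mol at B3LYP-D3(BJ)/def2-SVP, 18.2 kcal/mol at M06-2X/6-31G(d), 19.8 kcal/mol at ωB97X-D/def2-SVP and 24.4 kcal/mol at ωB97M-V/def2-TZVP. Taken one at a time, going from B3LYP-D3(BJ)/def2-SVP to M06-2X/6-31G(d)//B3LYP-D3(BJ)/def2-SVP, in electronic energy in the gas phase, raises the barrier, counted from the separated molecules, by 3.9 kcal/mol. In the other comparison, going from B3LYP-D3(BJ)/def2-SVP to ωB97X-D/def2-SVP//B3LYP-D3(BJ)/def2-SVP, in electronic energy in the gas phase, raises the barrier, counted from the separated molecules, by 5.5 kcal/mol.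

The medium comes last. To begin with, going from the gas phase to a conductor-like polarizable continuum model of acetonitrile at B3LYP-D3(BJ)/def2-SVP, in electronic energy, raises the barrier, counted from the separated molecules, by 1.6 kcal/mol. Next, going from the gas phase to the SMD (solvation model based on density) continuum model of acetonitrile at B3LYP-D3(BJ)/def2-SVP, in electronic energy, raises the barrier, counted from the separated molecules, by 1.3 kcal/mol. Then, going from the gas phase to a conductor-like polarizable continuum model of toluene at B3LYP-D3(BJ)/def2-SVP, in electronic energy, moves the barrier, counted from the separated molecules, by 1.0 kcal/mol, which counts as about the same. Finally, going from the gas phase to the SMD (solvation model based on density) continuum model of toluene at B3LYP-D3(BJ)/def2-SVP, in electronic energy, raises the barrier, counted from the separated molecules, by 1.3 kcal/mol.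

Where the step leads is the remaining question. The step has a -53.6 kcal/mol reaction energy in electronic energy between the minima at the two ends of the path at ωB97M-V/def2-TZVP//B3LYP-D3(BJ)/def2-SVP in the gas phase. It also has a -63.1 kcal/mol reaction energy in electronic energy between the minima at the two ends of the path at B3LYP-D3(BJ)/def2-SVP in the gas phase. It further has a -55.5 kcal/mol reaction energy in electronic energy between the separate, relaxed molecules of the two sides at ωB97M-V/def2-TZVP//B3LYP-D3(BJ)/def2-SVP in the gas phase. The blind forecast of -30.0 kcal/mol for the reaction energy in electronic energy between the separate, relaxed molecules of the two sides at ωB97M-V/def2-TZVP//B3LYP-D3(BJ)/def2-SVP in the gas phase came out 25.5 kcal/mol too high.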